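`c1ccc(O/[CH:8]=[CH:3]/[CH:6]=[CH2:5])cc1.C[C:9]#[C:4]C#N>>C[C:9]1=[C:4](C#N)[CH2:5][CH:6]=[CH:3][C@H:8]1Oc1ccccc1`

`C/[CH:8]=[CH:3]/[CH:6]=[CH2:5].C[C:9]#[C:4]C#N>>C[C@@H:8]1[CH:3]=[CH:6][CH2:5][C:4](C#N)=[C:9]1C`

Each of the two reactions drawn here, read from left to right, is a Diels-Alder reaction with an alkyne as the dienophile.

The alkyne partner is the same molecule in the phenoxy member and the methyl member: its triple bond C4-C9 carries a cyano group on C4 and a methyl group on C9. The diene partners share one four-carbon skeleton, in which C5, a terminal methylene, is double-bonded to C6, C6 is single-bonded to C3, and C3 is double-bonded to C8. In both members two bonds form, C5-C4 and C8-C9, joining the ends of the diene to the ends of the alkyne. No pair of bonded atoms comes apart. C5-C6 and C3-C8 drop to single bonds, C6-C3 rises to a double bond, and C4-C9 goes from a triple bond to a double bond. The one group that differs stands on C8, an atom that gains a bond in the reaction. In the phenoxy member C8 carries an oxygen atom, which in turn carries a phenyl ring; in the methyl member C8 carries a methyl group. Each product is a six-membered carbon ring with two ring double bonds, C4-C9 and C6-C3. The methylene C5 separates these on one side, and on the other side C8 separates them, drawn as a stereocentre bearing the varied group. The cyano group remains on C4 and the methyl group on C9.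

For either member a barrier is the height above the separated molecules; the barriers are given in electronic energy, all of them at B3LYP-D3(BJ)/def2-SVP; each structure is the one optimised in the gas phase, with the solvent model added by a single-point calculation; a gap is called only where it is larger than 1.0 kcal/mol. The phenoxy member comes to a barrier of 15.9 kcal/mol in the gas phase, the methyl member to one of 18.7 kcal/mol, a gap of 2.8 kcal/mol with the phenoxy member as the lower. In a conductor-like polarizable continuum model of toluene the calculation gives 16.2 kcal/mol for the phenoxy member and 18.6 kcal/mol for the methyl member, a gap of 2.4 kcal/mol with the phenoxy member as the lower. The phenoxy member's barrier moves by +0.3 kcal/mol from the gas phase to the conductor-like model of toluene, the methyl member's by -0.1 kcal/mol; taken as the methyl member's barrier less the phenoxy member's, the gap is +2.8 kcal/mol in the gas phase and +2.4 kcal/mol in the conductor-like model of toluene, a move of 0.4 kcal/mol. Among 210 counted pairs that 233 reactions of the class form, the same change of medium moves a barrier by 0.3 kcal/mol in the median and a pair's gap by 0.2 kcal/mol, sizes without sign; eight of ten gaps move by 0.5 kcal/mol or less; of the 135 pairs whose gap is called in the gas phase, the order in the conductor-like model of toluene is the same in 126, the reverse in none and too close to call in 9; this pair is among those counted. With a further pair of the class in view, the gap in the conductor-like model of toluene is usually found within 0.5 kcal/mol of the gap in the gas phase; the barriers themselves move somewhat further: 0.3 kcal/mol in the median against 0.2 kcal/mol, less than twice as far; these numbers leave aside how near the continuum model comes to the truth. This pair's gap moves by 0.4 kcal/mol, within the allowance of 0.5 kcal/mol; and the order stands: the lower barrier is the phenoxy member's in the gas phase and in the conductor-like model of toluene.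

How often such an estimate holds was counted on some computed cases of the class; for further cases it may hold less often.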